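Reading `C1COC(/[CH:4]=[CH:5]/[CH2:8][O:2][CH:9]=[CH2:7])O1>>C1COC([C@@H:4]([CH2:7][CH:9]=[O:2])[CH:5]=[CH2:8])O1`, a synthetic chemist finds two bonds to deal with: C7-C4 has to be made and O2-C8 has to be broken. Start with the molecule as drawn, `[CH2:7]=[CH:9][O:2][CH2:8]/[CH:5]=[CH:4]/C1OCCO1`. A five-membered ring with two oxygens, an acetal, hangs on C4. From C4 a trans double bond runs to C5, then comes the methylene carbon C8, bonded to O2, and O2 carries a vinyl group made of C9 and C7. This is an allyl vinyl ether: C4, C5 and C8 are the allyl part, C9 and C7 the vinyl part, with O2 between them. The two ends of that chain are C4 and C7, and those are the carbons that join. Any chemist reads this as a Claisen rearrangement: no reagent comes in, nothing leaves, and the chain from C4 to C7 reshuffles its bonds.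

Now walk along the chain. With O2-C8 broken, O2 stays attached to C9 alone, and C9-O2 rises to a double bond: that is the aldehyde of `[CH2:8]=[CH:5][C@H:4]([CH2:7][CH:9]=[O:2])C1OCCO1`. C7-C9 drops to a single bond, and C7 ends up as the methylene carbon between the aldehyde and C4. On the other side, C8-C5 rises to a double bond and C5-C4 drops to a single bond, which leaves a terminal vinyl group on C4. In the product C4 carries four different groups: a hydrogen, the acetal ring, the vinyl group and the arm through C7 to the aldehyde, so it is a stereocentre. All these bond changes belong to the same step, with one saddle point. At that saddle point the reacting atoms form a ring of six atoms, in a boat.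

No structure was relaxed in a solvent: each number there rests on single points at the gas-phase geometries and is set against the gas phase; energies are electronic, at B3LYP-D3(BJ)/def2-SVP, the barrier counted from the minimum at the reactant end of the path; 0.5 kcal/mol or less counts as about the same. For the step from the ether to the aldehyde, the calculation finds a barrier of 31.3 kcal/mol in the gas phase. The aldehyde carbon of the product is C9, and its vinyl group is made of C5 and C8. With the conductor-like model, acetonitrile lowers the barrier by 0.8 kcal/mol; toluene lowers it by 0.4 kcal/mol: the second counts as about the same as in the gas phase. With SMD, acetonitrile lowers the barrier by 0.6 kcal/mol; toluene lowers it by 0.4 kcal/mol: the second counts as about the same as in the gas phase. For each solvent the two continuum models, the conductor-like one and SMD, give barriers within 0.5 kcal/mol of each other. The charges are IAO charges. The labelled atoms are the six of the chain as drawn, C4, C5, C8, O2, C9 and C7: C7-C4 forms, O2-C8 breaks, C9-O2 and C8-C5 rise to double bonds, and C7-C9 and C5-C4 drop to single bonds. Signs aside, the labelled atoms bear 0.15 e more charge at the transition state than at the reactant end of the path. Take 100 steps computed alike whose labelled atoms bear over 0.10 e more charge, signs aside, at the transition state: acetonitrile in the conductor-like model lowers the barrier in 64 of them, leaves it about the same in 20 and raises it in 16; this step is among the 64 with the lower barrier; in SMD acetonitrile lowers this step's barrier.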